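`Fc1cccc([C@:7]23O[C@H:6]([CH:8]=[CH:5]2)[C:4](C(F)(F)F)=[C:1]3C(F)(F)F)c1`

Two bonds have to break in this step, C7-C5 and C6-C8, and no pair of atoms that stand apart in the reactant ends up joined: `Fc1cccc([C@:7]23O[C@H:6]([CH:8]=[CH:5]2)[C:4](C(F)(F)F)=[C:1]3C(F)(F)F)c1>>Fc1cccc(-[c:7]2o[cH:6][c:4](C(F)(F)F)[c:1]2C(F)(F)F)c1.[CH:5]#[CH:8]`. The step drawn here, read from left to right, is a retro-Diels-Alder loss of an alkyne from a 7-oxanorbornadiene to a furan.

The reactant `Fc1cccc([C@@:7]23[CH:5]=[CH:8][C@@H:6](O2)[C:4](C(F)(F)F)=[C:1]3C(F)(F)F)c1` is a bicycle: a six-membered carbon ring with one oxygen atom bridging across it. The two bridgehead carbons are C7 and C6, and the oxygen is bonded to both of them. C7 carries a meta-fluorophenyl group and no hydrogen, while C6 carries one hydrogen, so the two bridgeheads differ. Two carbon bridges also link them. One is the C8-C5 double bond, with C5 attached to C7 and C8 attached to C6, and each of these two carbons carries one hydrogen. The other runs from C7 through C1 and C4 to C6, with a double bond between C1 and C4 and one trifluoromethyl group on each of those two carbons.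

Breaking C7-C5 and C6-C8 takes the C8-C5 unit out of the bicycle in one piece. That unit leaves as acetylene, `[CH:5]#[CH:8]`, with a new triple bond between C8 and C5 and one hydrogen on each carbon. What stays behind is the furan `Fc1cccc(-[c:7]2o[cH:6][c:4](C(F)(F)F)[c:1]2C(F)(F)F)c1`, a five-membered ring of one oxygen and four carbons. In this ring C7-C1 rises to a double bond, C4-C6 rises to a double bond, and C1-C4 drops to a single bond. C7 now bears the meta-fluorophenyl group, C6 its hydrogen, and C1 and C4 their trifluoromethyl groups.

Both barriers are electronic energies in the gas phase, counted from the reactant at its lowest located minimum, on geometries from B3LYP-D3(BJ)/def2-SVP. This step's barrier is 34.1 kcal/mol at B3LYP/def2-SVP and 34.0 kcal/mol at B3LYP-D3(BJ)/def2-SVP: it moves by -0.1 kcal/mol. The class's own record, 153 steps computed alike: a median move of -0.1 kcal/mol, eight of ten from -0.5 kcal/mol to +0.7 kcal/mol: this step lies inside that span. Between B3LYP/def2-SVP and B3LYP-D3(BJ)/def2-SVP the class's median move is small, -0.1 kcal/mol: on a next step of this class computed alike it is the allowance that counts: 0.8 kcal/mol around the barrier at B3LYP/def2-SVP with the median added, as in eight of ten or more of these steps. Tried on this step: 34.0 kcal/mol expected, 34.0 kcal/mol found at B3LYP-D3(BJ)/def2-SVP: off by 0.0 kcal/mol, inside the allowance.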